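`C[c:2]1[n:11][n:6][cH:5][n:9][n:8]1.COC(OC)[CH:3]=[CH2:7]`

Two bonds have to be made, C2-C3 and C5-C7, and none has to be broken outright, in the step `C[c:2]1[n:11][n:6][cH:5][n:9][n:8]1.COC(OC)[CH:3]=[CH2:7]>>COC(OC)[C@@H:3]1[C@@:2]2(C)[N:11]=[N:6][C@H:5]([N:9]=[N:8]2)[CH2:7]1`. The step drawn here, read from left to right, is a Diels-Alder reaction of an azine with an alkene. The azine `C[c:2]1[n:11][n:6][cH:5][n:9][n:8]1` is a six-membered ring of four nitrogen atoms and two carbon atoms. In it, C2 carries a methyl group and C5 a hydrogen; C2 is bonded to N8 and N11, and C5 to N6 and N9. The alkene `[CH2:7]=[CH:3]C(OC)OC` has a methylene end, C7, and a second alkene carbon, C3, which carries a carbon with two methoxy groups. The new bonds therefore join the methyl-bearing ring carbon to the substituted alkene carbon, and the ring carbon with the hydrogen to the methylene end.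

The rest of the change can be read off the drawing of `COC(OC)[C@H:3]1[CH2:7][C@H:5]2[N:9]=[N:8][C@:2]1(C)[N:11]=[N:6]2`. C3-C7 drops to a single bond. C2-N8, C2-N11, N9-C5 and N6-C5 each drop to a single bond, while N8-N9 and N11-N6 each rise to a double bond. C2 and C5 are then linked by three bridges of two atoms each: N11-N6, N8-N9 and C3-C7. The six ring atoms stay joined in the same sequence, C2, N11, N6, C5, N9, N8. What the structures leave open is where the transition state lies on the path, how high it stands and how the two ends of the path compare in energy.

Unless something else is named, an energy here is an electronic energy at B3LYP-D3(BJ)/def2-SVP in the gas phase, and a barrier is counted from the complex of the two partners. Further, by bond order is meant the Wiberg bond order in the IAO basis, by charge the IAO charge. The path runs in one stage. Along that path, the atoms to watch are C2 with C3 and C5 with C7. In the calculation, at 26% of the stretch of the path in which the bonds change the electronic energy at B3LYP-D3(BJ)/def2-SVP in the gas phase is 12.7 kcal/mol above the complex of the two partners, with C2-C3 at 2.50 Å (bond order 0.11), C5-C7 at 2.37 Å (0.14).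

Where does the transition state lie? On the computed path, the transition state comes at 52% of the stretch of the path in which the bonds change. How high does it stand? The climb comes out as a 17.3 kcal/mol barrier in electronic energy above the complex of the two partners at B3LYP-D3(BJ)/def2-SVP in the gas phase. Beside it stands a 19.5 kcal/mol barrier in electronic energy above the complex of the two partners at ωB97M-V/def2-TZVP//B3LYP-D3(BJ)/def2-SVP in the gas phase. How far have the two forming bonds come at that point? The two forming bonds have made 39% of their change in bond order at the transition state, on average: by that measure (under 40% early, over 60% late) it is early; where it lies on the way, in per cent of the stretch, is another measure.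

Then C2-C3 and C5-C7 are the bonds to read once more. At 96% of the stretch of the path in which the bonds change the electronic energy at B3LYP-D3(BJ)/def2-SVP in the gas phase is 7.0 kcal/mol below the complex of the two partners, with C2-C3 at 1.78 Å (bond order 0.82), C5-C7 at 1.61 Å (0.91). The point at 96% of that stretch is not the path's end: its energy stands 9.0 kcal/mol above the minimum at the product end of the path. The calculation gives a reaction energy in electronic energy between the minima at the two ends of the path at B3LYP-D3(BJ)/def2-SVP in the gas phase that comes to -16.0 kcal/mol.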